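The forecaster could see the structures of the two molecules and the bonds that change, and it could see no number of the calculation. The reaction as drawn is `c1ccc([C:3]#[N+:9][S-:7])cc1.CC(C)C[C:1]#[CH:2]>>CC(C)C[c:1]1[s:7][n:9][c:3](-c2ccccc2)[cH:2]1`. As drawn, from left to right, this step is a 1,3-dipolar cycloaddition of a nitrile sulfide to an alkyne. Partner A is `[S-:7][N+:9]#[C:3]c1ccccc1`, which bears C3, S7 and N9, and partner B is `[CH:2]#[C:1]CC(C)C`, which bears C1 and C2. In partner A, S7 is bonded to N9 and N9 to C3, a chain of three atoms, and C3 bears the phenyl group. In partner B, C1 bears the isobutyl group and C2 carries a hydrogen. C3-C2 and S7-C1 are the two bonds that form. The product holds a five-membered ring with one sulfur and one nitrogen in it.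

From these structures the forecaster reasoned that closing this ring should release a great deal of energy, and that the transition state should therefore come early. It reasoned that the filled orbital of the alkyne should be largest at C2. It also reasoned that the empty orbital of the dipole should be largest at C3. The forecaster expected the meeting of these two orbitals to carry C3-C2 further than S7-C1. The forecaster expected S7-C1 to lag and to be considerably longer, on account of a large, diffuse sulfur. It guessed one distance for each of these two bonds. The forecaster reasoned from the short life of this dipole toward a single figure for the barrier above the prereactive complex.

The calculation locates a saddle point with a single imaginary frequency of 373i cm-1, and along the path the bonds change in one stage. At the carbon end of the new ring, the optimised structure has C3-C2 at 2.25 Å at the transition state. The forecast of 2.20 Å for C3-C2 is 0.05 Å shorter than the calculated value and counts as a hit. At the sulfur end, the same structure has S7-C1 at 2.82 Å. The forecast of 2.60 Å for S7-C1 is 0.22 Å shorter than the calculated value. For comparison, the two bonds appear in the ring as C3-C2 at 1.44 Å at the product end of the path and S7-C1 at 1.73 Å. Along the reaction coordinate, C3-C2 makes up 79% of the stretching of the two forming bonds in the imaginary mode, and S7-C1 makes up 21% of the stretching of the two forming bonds in the imaginary mode.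

By bond order is meant the Wiberg bond order in the IAO basis, by charge the IAO charge, at B3LYP-D3(BJ)/def2-SVP. How far have the bonds come? The two new contacts show C3-C2 with a bond order of 0.25 at the transition state and S7-C1 with a bond order of 0.20. Within the partners themselves, the computed structure has C3-N9 with a bond order of 2.15 and C2-C1 with a bond order of 2.61. Put as progress, C3-C2 stands at 20% of its change in bond order, and S7-C1 stands at 17% of its change in bond order. On average the two forming bonds stand at 19% of their change in bond order, with a synchronicity of 0.91 at the transition state. The blind forecast that the transition state would be early holds: the saddle point is early.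

What of the charge shared between the two molecules at this point? The calculation assigns a net charge of 0.02 e on partner A at the transition state and a net charge of -0.02 e on partner B at the transition state.

The frontier orbitals of the isolated partners come next. Partner A has the HOMO of partner A at -5.7 eV at B3LYP-D3(BJ)/def2-SVP and the LUMO of partner A at -1.9 eV at B3LYP-D3(BJ)/def2-SVP. Partner B has the HOMO of partner B at -7.3 eV at B3LYP-D3(BJ)/def2-SVP and the LUMO of partner B at 1.0 eV at B3LYP-D3(BJ)/def2-SVP. Across the pair, the gap from the HOMO of partner B to the LUMO of partner A at B3LYP-D3(BJ)/def2-SVP, 5.3 eV, is smaller than the gap from the HOMO of partner A to the LUMO of partner B at B3LYP-D3(BJ)/def2-SVP, 6.8 eV.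

That leaves the energies, and unless something else is named, barriers are counted from the complex of the two partners and given in free energy (low modes after Grimme, 1 atm), in the gas phase, at ωB97M-V/def2-TZVP//B3LYP-D3(BJ)/def2-SVP. Bringing each molecule into its saddle-point shape has a price, and the electronic distortion energy of partner A at B3LYP-D3(BJ)/def2-SVP in the gas phase, 13.5 kcal/mol, is larger than that of partner B, 7.2 kcal/mol. Set against that price is an electronic interaction energy of -13.3 kcal/mol between the two distorted partners at the transition state at B3LYP-D3(BJ)/def2-SVP in the gas phase. The 13.5 kcal/mol of electronic energy to distort partner A, the 7.2 kcal/mol of electronic energy to distort partner B and the electronic interaction energy of -13.3 kcal/mol between them add up to the barrier of 7.4 kcal/mol in electronic energy above the separated molecules at B3LYP-D3(BJ)/def2-SVP in the gas phase.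

For the step as a whole, the calculation gives a reaction energy of -74.0 kcal/mol in free energy (low modes after Grimme, 1 atm) between the minima at the two ends of the path at ωB97M-V/def2-TZVP//B3LYP-D3(BJ)/def2-SVP in the gas phase. The question of the climb remains, and the answer is a barrier of 18.3 kcal/mol in free energy (low modes after Grimme, 1 atm) above the complex of the two partners at ωB97M-V/def2-TZVP//B3LYP-D3(BJ)/def2-SVP in the gas phase. The blind forecast of 20.0 kcal/mol for the barrier in free energy (low modes after Grimme, 1 atm) above the complex of the two partners at ωB97M-V/def2-TZVP//B3LYP-D3(BJ)/def2-SVP in the gas phase lies 1.7 kcal/mol over the calculated value and counts as a hit.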